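`[N-:4]=[N+:7]=[O:9].COC(=O)[C:6]1=[CH:1]C(=O)C=CC1=O`

At the saddle point the reacting atoms C1, N4, N7, O9 and C6 form a ring of five atoms, and a carbonyl group lies s-cis to the reacting double bond beside it. The three-atom partner `[N-:4]=[N+:7]=[O:9]` is a chain with N4 at one end, O9 at the other and N7 between them. The partner `COC(=O)[C:6]1=[CH:1]C(=O)C=CC1=O` is a quinone whose ring carbon C6 bears the methyl ester group; C6 is joined by a double bond to C1, which bears a hydrogen. Two bonds form: O9-C6 is a new bond at the carbon with the ester group, and N4-C1 is a new bond at the carbon with the hydrogen. C6-C1 and N7-O9 each drop to a single bond. The product `COC(=O)[C@:6]12C(=O)C=CC(=O)[C@H:1]1[N:4]=[N:7][O:9]2` thus holds a new ring fused to the six-membered ring along the bond between C6 and C1.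

The saddle point and the minima on both sides were optimised at B3LYP-D3(BJ)/def2-SVP in the gas phase; every other level enters as a single point on those geometries. How high is the barrier at the geometry's own level? By how much does the number differ at each of the other levels? As a convention, unless something else is named, an energy here is an electronic energy at B3LYP-D3(BJ)/def2-SVP in the gas phase, and a barrier is counted from the separated molecules.

The differences come before the barriers themselves. With the other basis set and the plain form of the starting level, going from B3LYP-D3(BJ)/def2-SVP to B3LYP/6-31G(d)//B3LYP-D3(BJ)/def2-SVP, in electronic energy in the gas phase, raises the barrier, counted from the separated molecules, by 4.6 kcal/mol. Next, going from B3LYP-D3(BJ)/def2-SVP to M06-2X/6-311+G(d,p)//B3LYP-D3(BJ)/def2-SVP, in electronic energy in the gas phase, raises the barrier, counted from the separated molecules, by 4.4 kcal/mol. With the triple-zeta basis set, going from B3LYP-D3(BJ)/def2-SVP to M06-2X/def2-TZVP//B3LYP-D3(BJ)/def2-SVP, in electronic energy in the gas phase, raises the barrier, counted from the separated molecules, by 8.3 kcal/mol. Two range-separated levels remain. For one of them, going from B3LYP-D3(BJ)/def2-SVP to ωB97M-V/def2-TZVP//B3LYP-D3(BJ)/def2-SVP, in electronic energy in the gas phase, raises the barrier, counted from the separated molecules, by 4.7 kcal/mol. For the other, going from B3LYP-D3(BJ)/def2-SVP to ωB97X-D/def2-TZVP//B3LYP-D3(BJ)/def2-SVP, in electronic energy in the gas phase, raises the barrier, counted from the separated molecules, by 8.3 kcal/mol.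

The barriers themselves stand in the same order of levels: on the geometries optimised at B3LYP-D3(BJ)/def2-SVP, the saddle point's and those of the minima on both sides, the barrier in electronic energy above the separated molecules in the gas phase comes to 26.2 kcal/mol at B3LYP-D3(BJ)/def2-SVP, 30.8 kcal/mol at B3LYP/6-31G(d), 30.6 kcal/mol at M06-2X/6-311+G(d,p), 34.5 kcal/mol at M06-2X/def2-TZVP, 31.0 kcal/mol at ωB97M-V/def2-TZVP and 34.5 kcal/mol at ωB97X-D/def2-TZVP.

The reaction energies make a separate series. The optimisation level yields a reaction energy in electronic energy between the separate, relaxed molecules of the two sides at B3LYP-D3(BJ)/def2-SVP in the gas phase that comes to 4.2 kcal/mol. The single points then give a reaction energy in electronic energy between the separate, relaxed molecules of the two sides at B3LYP/6-31G(d)//B3LYP-D3(BJ)/def2-SVP in the gas phase that comes to 5.9 kcal/mol. Next comes a reaction energy in electronic energy between the separate, relaxed molecules of the two sides at M06-2X/6-311+G(d,p)//B3LYP-D3(BJ)/def2-SVP in the gas phase that comes to -2.7 kcal/mol. Then comes a reaction energy in electronic energy between the separate, relaxed molecules of the two sides at M06-2X/def2-TZVP//B3LYP-D3(BJ)/def2-SVP in the gas phase that comes to 1.1 kcal/mol. The series continues with a reaction energy in electronic energy between the separate, relaxed molecules of the two sides at ωB97M-V/def2-TZVP//B3LYP-D3(BJ)/def2-SVP in the gas phase that comes to -2.2 kcal/mol. It ends with a reaction energy in electronic energy between the separate, relaxed molecules of the two sides at ωB97X-D/def2-TZVP//B3LYP-D3(BJ)/def2-SVP in the gas phase that comes to 3.5 kcal/mol.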